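`CC(C)[C:4]#[N+:9][O-:7].CO[C:2]#[CH:1]>>CO[c:2]1[o:7][n:9][c:4](C(C)C)[cH:1]1`

`CC(C)[C:4]#[N+:9][O-:7].c1csc([C:2]#[CH:1])c1>>CC(C)[c:4]1[n:9][o:7][c:2](-c2cccs2)[cH:1]1`

The two reactions shown share their class: either one, taken from left to right as drawn, is a 1,3-dipolar cycloaddition of a nitrile oxide to an alkyne.

Only one thing differs between the two drawings: the group on C2, a methoxy group in the methoxy member and a 2-thienyl ring in the 2-thienyl member. Left-hand side, both members: two molecules. One is the nitrile oxide, with an isopropyl group on C4, C4 triple-bonded to N9, the formal plus charge on N9 and the formal minus on O7. The other is a terminal alkyne, with C1 as the end carbon carrying its hydrogen and C2 as the carbon carrying the varied group. Right-hand side, both members: one neutral molecule, built on a five-membered ring of C1, C2, O7, N9 and C4. New on the right are C4-C1 and O7-C2, so two bonds form and the two molecules are joined at both ends. C4-N9 and C1-C2 are triple on the left and double in the ring as drawn. The formal charges are gone. Now the group itself. On both sides it sits directly on C2, an atom whose bonds change. Methoxy is attached through its oxygen, 2-thienyl through the ring carbon next to sulfur. On the right, C2 is the ring carbon bonded to O7.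

For both members the reaction energy is taken between the separate, relaxed molecules of the two sides, right-hand side less left-hand side; lower means more negative or less positive, and a lower member is named only where the two differ by more than 1.0 kcal/mol; the four numbers rest on the structures optimised at B3LYP-D3(BJ)/def2-SVP, on which the harmonic frequencies are computed at the same level; the four reaction energies are computed at B3LYP-D3(BJ)/def2-SVP for the gas phase; the conditions behind a free energy are an ideal gas at 1 atm for each molecule, and 298.15 K; both reactions join two molecules into one; the entropy lost with the free motion of two molecules enters only the free energy, with a plus sign. Taken in electronic energy, the reaction energy is -90.9 kcal/mol in the methoxy member's case and -82.1 kcal/mol in the 2-thienyl member's; the methoxy member's reaction energy is the lower of the two, by 8.8 kcal/mol. The methoxy member's reaction energy in free energy amounts to -72.8 kcal/mol, the 2-thienyl member's to -64.2 kcal/mol; the two differ by 8.6 kcal/mol, with the methoxy member the lower. On paper, the 2-thienyl member's reaction forwards and the methoxy member's backwards add up to an exchange, whose energy is the 2-thienyl member's reaction energy less the methoxy member's. On going from electronic energy to free energy the reaction energy of the methoxy member shifts by +18.1 kcal/mol, the one of the 2-thienyl member by +17.9 kcal/mol: the difference goes from +8.8 kcal/mol to +8.6 kcal/mol, a change of 0.2 kcal/mol. In this class, where 245 pairs of 172 reactions are counted, a reaction energy shifts by 17.8 kcal/mol in the median, a difference by 0.7 kcal/mol (sizes only); eight in ten differences change by 1.3 kcal/mol at most; for the 156 pairs that can be ranked in electronic energy, the ranking in free energy is the same in 143, reversed in none and too close to call in 13; the pairs counted for the class include this pair. On a further pair from this class, no correction is applied: the difference in electronic energy is taken over in free energy, and eight times out of ten that misses by 1.3 kcal/mol or less; of the 156 ranked pairs the ranking survives in 143; one reaction energy alone shifts by 17.8 kcal/mol in the median, at least double the 0.7 kcal/mol of a difference; what is measured is the change of the kind of energy, not the error of the harmonic treatment. Carried over unchanged, this pair's difference would be off by 0.2 kcal/mol, within the 1.3 kcal/mol allowed; and the methoxy member keeps the lower reaction energy from electronic energy to free energy.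

How often such an estimate holds was counted on some computed cases of the class; for further cases it may hold less often.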